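`CN(C)C(=O)[CH:5]=[N+:4]=[N-:1].C/[CH:8]=[CH:9]/C=O`

The ring of atoms in which the bonds change is made of C5, N4, N1, C8 and C9, the five reacting atoms at the transition state of this step: `CN(C)C(=O)[CH:5]=[N+:4]=[N-:1].C/[CH:8]=[CH:9]/C=O>>CN(C)C(=O)[C@H:5]1[N:4]=[N:1][C@@H:8](C)[C@@H:9]1C=O`. The diazo compound `CN(C)C(=O)[CH:5]=[N+:4]=[N-:1]` supplies a chain of three atoms, C5, N4 and N1. C5 bears one hydrogen and the dimethylamide group, N4 is the middle atom with the formal positive charge, and N1 is the terminal atom with the formal negative charge. The chain is drawn with two double bonds, C5-N4 and N4-N1. The other reactant, `C/[CH:8]=[CH:9]/C=O`, supplies two carbons, C8 and C9, joined by a double bond. C8 bears the methyl group and C9 bears the formyl group.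

The two ends of the chain, C5 and N1, meet these two carbons. C5 joins C9 and N1 joins C8, so the carbon with the dimethylamide group is bonded in the product to the carbon with the formyl group, and the terminal nitrogen is bonded to the carbon with the methyl group. Two bonds form and none breaks. The product `C[C@@H:8]1[N:1]=[N:4][C@H:5](C(=O)N(C)C)[C@H:9]1C=O` closes its ring through C5, N4, N1, C8 and C9 in that sequence. Neither nitrogen carries a formal charge in it. No hydrogen moves: C5, C8 and C9 each hold one hydrogen on both sides of the arrow. Each substituent also stays on its atom, and the carbon-oxygen bonds of the dimethylamide and formyl groups stand as drawn on both sides. How high is the saddle point that joins these structures?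

No structure was relaxed in a solvent: each number there rests on single points at the gas-phase geometries and is set against the gas phase; energies are electronic, at B3LYP-D3(BJ)/def2-SVP, the barrier counted from the complex of the two partners; 0.5 kcal/mol or less counts as about the same. For this step the calculation gives a barrier of 21.0 kcal/mol in the gas phase. In the conductor-like model acetonitrile lowers the barrier by 0.6 kcal/mol and toluene lowers it by 0.3 kcal/mol: the second counts as about the same as in the gas phase. In SMD acetonitrile lowers the barrier by 1.2 kcal/mol and toluene lowers it by 0.5 kcal/mol: the second counts as about the same as in the gas phase. The two continuum models part most for acetonitrile: SMD gives a barrier 0.6 kcal/mol lower than the conductor-like model. Charges are IAO charges. The labelled atoms are the diazo carbon C5, its two nitrogens N4 and N1, and the two alkene carbons C8 and C9; at them C5-C9 forms, N1-C8 forms, C5-N4 drops to a single bond, C9-C8 drops to a single bond, and N4-N1 is drawn double on both sides. The labelled atoms bear 0.25 e less charge, whatever its sign, at the transition state than at the reactant end of the path. Of every 100 steps computed alike whose labelled atoms bear over 0.10 e less charge, signs aside, at the transition state, acetonitrile in the conductor-like model lowers the barrier in 31, leaves it about the same in 36 and raises it in 33: this step is one of the 31 with the lower barrier; in SMD acetonitrile lowers this step's barrier.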